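I look at the drawing: `C1CN(C(OCC)=O)CCC1=NC[C@@H](COc1ccccc1C(=O)OC)[OH:6].c1c[n+:2]([C:9](=O)C(C)C)ccc1N1CCCC1.CC([C:8](=O)[O-:3])C>>c1(OC[C@H](CN=C2CCN(C(=O)OCC)CC2)[O:6][C:9](=O)C(C)C)ccccc1C(OC)=O.[C:8]([OH:3])(=O)C(C)C.N1(CCCC1)c1cc[n:2]cc1`. O6 sits on a secondary carbon and carries H6. That carbon has two methylene neighbours: one bears the imine nitrogen, the other bears the aryl ether oxygen. C9 is a carbonyl carbon with an isopropyl group on it. It is bonded to N2, the ring nitrogen of the isobutyryl pyrrolidinopyridinium. N2 carries the formal plus charge. The pyrrolidine ring stands on the ring carbon opposite N2. O3 is a carboxylate oxygen of the isobutyrate, bonded to C8, and it carries the formal minus charge.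

As drawn, the step is an acyl transfer from an acyl pyridinium ion to an alcohol, with a carboxylate taking the proton.

I write down the changes. O6-C9 forms and H6-O3 forms. C9-N2 breaks and O6-H6 breaks. Now the questions. Where does H6 stand between O6 and O3 in the transition state? How long are the bonds around C9 there? How high is the barrier, and where does the step end?

I take H6. In the reactant I find O6-H6 measuring 0.99 Å at the reactant end. The saddle point has O6-H6 measuring 1.21 Å at the saddle point and H6-O3 measuring 1.20 Å at the saddle. The product has H6-O3 measuring 0.98 Å at the path's product end.

Now C9. The computation yields C9-N2 measuring 1.47 Å in the path's first minimum, and then C9-N2 measuring 1.53 Å at the saddle. For the new bond I read O6-C9 measuring 1.97 Å at the transition state, and then O6-C9 measuring 1.36 Å at the product end of the path.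

I need bond orders too: GFN2-xTB yielded the Wiberg bond orders. Around C9 I note a bond order of 0.82 for C9-N2 at the saddle beside a bond order of 0.31 for O6-C9. Around H6 I note a bond order of 0.38 for O6-H6 beside a bond order of 0.45 for H6-O3. On the carboxylate I note a bond order of 1.33 for C8-O3.

Now the energies. For these, the zero is the starting minimum, in gas-phase electronic energy; in that minimum the molecules form one complex.

The coordinates and energies stem from OrbMol v2, which is a neural network potential. The potential imitates ωB97M-V with def2-TZVPD. Each electronic energy includes a correction from a small network trained on similar steps at the potential's target DFT level.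

How large is the barrier? The calculation gives a barrier that comes to 6.7 kcal/mol. And where does the step end? The step comes out at an energy of reaction of -18.4 kcal/mol, between the minima at either end, with the products still together as one complex. One conformer and arrangement of the partners was followed, and a lower one may exist. Zero-point energy is left out of the electronic energies, while a hydrogen moves in this step. At the end of this path the pyridine has left the carbon; a shallow tetrahedral adduct on the way is not ruled out at the reference level.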